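`c1cc([C@H:5]2[CH:9]=[CH:7][CH2:6][N:8]=[N:1]2)co1>>c1cc(/[CH:5]=[CH:9]/[CH:7]=[CH2:6])co1.[N:1]#[N:8]`

`Fc1ccc([C@@H:5]2[CH:9]=[CH:7][CH2:6][N:8]=[N:1]2)cc1>>Fc1ccc(/[CH:5]=[CH:9]/[CH:7]=[CH2:6])cc1.[N:8]#[N:1]`

One class holds both reactions shown: taken from left to right as drawn, either one is a retro-Diels-Alder loss of dinitrogen from a 3,6-dihydropyridazine to a diene.

Both reactions have one ring on the left-hand side, six-membered and built from C5, C9, C7, C6, N8 and N1, and two molecules on the right-hand side, an open-chain diene and dinitrogen. In the 3-furyl member and the 4-fluorophenyl member alike, C5-N1 breaks and C6-N8 breaks, so the ring is gone and N1 and N8 stand as one molecule. The diene is the chain C5, C9, C7, C6. C5-C9 rises to a double bond, and C7-C6 rises to a double bond. C9-C7, double in the ring, drops to a single bond. N8-N1, double in the ring, rises to a triple bond. The one group that is changed stands on C5: a 3-furyl group in the 3-furyl member, a 4-fluorophenyl group in the 4-fluorophenyl member. On the left-hand side that group is bonded directly to C5, a ring atom that carries the breaking bond C5-N1. On the right-hand side it is bonded to C5 as an end of the diene, and C6 at the opposite end is a methylene carbon. In the 4-fluorophenyl group the fluorine sits on the ring carbon opposite the one bonded to C5.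

A reaction energy is, for both members, the difference between the separate, relaxed molecules of the two sides, left-hand side subtracted from right-hand side; reactants and products keep the structures optimised at B3LYP-D3(BJ)/def2-SVP, at whichever level their energy is computed; two reaction energies within 1.0 kcal/mol of each other are too close to call; otherwise the more negative one is named as the lower; gas phase and electronic energy are common to the four reaction energies. At B3LYP-D3(BJ)/def2-SVP the reaction energy of the 3-furyl member is -39.1 kcal/mol and that of the 4-fluorophenyl member -37.8 kcal/mol; the difference comes to 1.3 kcal/mol, and the lower value belongs to the 3-furyl member. At B3LYP-D3(BJ)/def2-TZVP, -45.3 kcal/mol is computed as the reaction energy of the 3-furyl member, -43.9 kcal/mol as that of the 4-fluorophenyl member; the 3-furyl member's reaction energy is the lower of the two, by 1.4 kcal/mol. The difference, the 4-fluorophenyl member's reaction energy less the 3-furyl member's, is what a formal exchange would cost or give: the 4-fluorophenyl member's reaction forwards together with the 3-furyl member's backwards. The 3-furyl member's reaction energy shifts by -6.2 kcal/mol between B3LYP-D3(BJ)/def2-SVP and B3LYP-D3(BJ)/def2-TZVP; the 4-fluorophenyl member's shifts by -6.1 kcal/mol; with its sign, the difference is +1.3 kcal/mol before and +1.4 kcal/mol after the change, 0.1 kcal/mol apart. Within the class (315 counted pairs from 253 reactions), one reaction energy shifts by 6.1 kcal/mol and a pair's difference by 0.3 kcal/mol (median sizes); in eight pairs out of ten the difference changes by 0.7 kcal/mol at most; of 240 pairs with a lower member at B3LYP-D3(BJ)/def2-SVP, that member is still the lower at B3LYP-D3(BJ)/def2-TZVP in 224, the other one in none, and the call is too close in 16; this pair was itself counted. If the pair is a new one of this class, the difference at B3LYP-D3(BJ)/def2-SVP is kept as the estimate at B3LYP-D3(BJ)/def2-TZVP, with 0.7 kcal/mol either way covering eight cases out of ten; in 224 of the 240 ranked pairs the lower member stays the same; one reaction energy alone shifts by 6.1 kcal/mol in the median, at least double the 0.3 kcal/mol of a difference; what is measured is the change of level, not the error of either level. For this pair the rule is off by 0.1 kcal/mol, a miss within the 0.7 kcal/mol that covers eight pairs in ten; the ranking is the same both times: the 3-furyl member lies lower at B3LYP-D3(BJ)/def2-SVP and at B3LYP-D3(BJ)/def2-TZVP.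

How often such an estimate holds was counted on some computed cases of the class; for further cases it may hold less often.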